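`CO[C:4]1=[CH:5][CH:1]=[CH:6]CC1.N#C[C:9]#[C:7]C#N`

The ring of atoms in which the bonds change has six members, C4, C5, C1 and C6 from one molecule and C9 and C7 from the other, in this reaction: `CO[C:4]1=[CH:5][CH:1]=[CH:6]CC1.N#C[C:9]#[C:7]C#N>>CO[C@:4]12CC[C@H:6]([CH:1]=[CH:5]1)[C:7](C#N)=[C:9]2C#N`

As drawn, from left to right, this step is a Diels-Alder reaction with an alkyne as the dienophile.

What are the two molecules on the left? The diene, `CO[C:4]1=[CH:5][CH:1]=[CH:6]CC1`, is a six-membered carbon ring with the double bonds C4-C5 and C1-C6, linked by the single bond C5-C1. Two methylene groups complete the ring between C6 and C4. The alkyne, `N#C[C:9]#[C:7]C#N`, has the triple bond C9-C7.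

What stands on the right? There is one molecule, `CO[C@@:4]12[CH:5]=[CH:1][C@@H:6](CC1)[C:7](C#N)=[C:9]2C#N`, and it is bicyclic. C4 and C6 are its bridgeheads, and three bridges join them: the two methylene groups, the pair C5 and C1, and the pair C9 and C7.

Which bonds are new, and which are gone? Two bonds form, C4-C9 and C6-C7, both single as drawn. No bond breaks. C4-C5 drops to a single bond, and C1-C6 drops to a single bond. C5-C1 rises to a double bond. C9-C7 goes from triple to double as drawn.

What sits at the reacting atoms? C4 carries a methoxy group, C6 a hydrogen, and C5 and C1 a hydrogen each. C9 and C7 each carry a cyano group. Both bridgeheads are stereocentres in the product as drawn.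

The geometries, the harmonic frequencies and the energies all come from one level, B3LYP-D3(BJ)/def2-SVP in the gas phase; both reaction energies are taken between the separate, relaxed molecules of the two sides, the reactant side's energy being taken off the product side's; the class is one in which two molecules become one.

This step's reaction energy: -47.9 kcal/mol in electronic energy, -44.5 kcal/mol with zero-point energy; the correction is +3.4 kcal/mol.

The correction is a change in zero-point energy, the energy that every vibration keeps even at absolute zero: two molecules end as one, so free motion has turned into further vibrations, and the product side holds more zero-point energy.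

Over 22,029 computed steps of every class in which two molecules become one (up to 28 non-hydrogen atoms), the correction has a median of +4.5 kcal/mol, and four in five lie between +3.4 kcal/mol and +5.6 kcal/mol; a step of an unknown class can go by this: add 4.5 kcal/mol to its electronic reaction energy, give or take 1.1 kcal/mol. That count is mostly of cycloadditions, though, and a whole class of any kind can lie outside its margin.

In this one class 121 steps are counted: median correction +4.5 kcal/mol, four fifths of them between +3.7 kcal/mol and +5.2 kcal/mol; this step lies under that range.

On a further step of the class the estimate of the reaction energy with zero-point energy is its electronic reaction energy plus 4.5 kcal/mol, give or take 0.8 kcal/mol, that range's farthest reach from its median; neither margin says how accurate a reaction energy is at this level: each measures the spread of the correction.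

The coarser rule, worked on this step, gives -43.4 kcal/mol where the calculation has -44.5 kcal/mol: 1.1 kcal/mol apart, inside the coarser rule's margin of 1.1 kcal/mol.

The class's rule yields -47.9 kcal/mol plus 4.5 kcal/mol, that is -43.4 kcal/mol, and leaves 1.1 kcal/mol to the computed -44.5 kcal/mol: outside the class's margin of 0.8 kcal/mol; on this step neither rule is the closer.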